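Let's begin with what the forecaster had in front of it, and what it lacked. It saw this reaction: `C1N2C[C@H]([C@@H](C2)c2c[n:5]cc(n2)N(C)C)C1.[Br:6][CH2:7]C=C>>C1[C@H]2CCN1C[C@H]2c1c[n+:5]([CH2:7]C=C)cc(n1)N(C)C.[Br-:6]`. It saw which bonds change, and it saw no number from the calculation. You can read those bonds off the labels: N5-C7 forms and C7-Br6 breaks. N5 is a ring nitrogen of the substrate, and C7 is the carbon that bears bromine in the allyl bromide.

What happens here is a displacement of halide from an alkyl halide by the ring nitrogen of a pyridine-type heteroarene.

So what barrier do you estimate from structures alone? The forecaster reasoned that two neutral molecules become a cation and an anion. It argued that only the attraction within the pair would ease that charge separation. It judged N5 a weak nucleophile on an electron-poor ring. It thought the dimethylamino group would enrich the ring only somewhat. The forecaster assumed the vinyl group would lower the barrier a little, and it counted bromide as a good leaving group. It also assumed a further free-energy cost for bringing the two separated molecules together.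

And the two changing bonds? The forecaster reasoned that charge separation is costly, so the carbon-bromine bond would have to stretch considerably. It expected the weak nucleophile to come close as well, with the forming bond clearly longer than a finished one.

Now turn to the calculation. The origin of energies and geometries is a neural network potential, OrbMol v2. Energies are gas-phase free energy (low modes after Grimme, at 298 K and 1 atm), measured from the separated molecules, unless noted.

How high is the barrier, then? For this step the calculation arrives at a 39.0 kcal/mol barrier. The blind guess of 33.0 kcal/mol for the barrier proved 6.0 kcal/mol too low. A single initial conformer underlies the barrier.

Next, look at the bonds themselves. Charges and Wiberg bond orders were computed with GFN2-xTB.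

What happens to the bond that breaks? The reactant side has C7-Br6 at 1.96 Å at the reactant end. At the saddle point you find a C7-Br6 bond order of 0.41 in the transition structure and a C7-Br6 distance of 2.58 Å in the transition structure. The guess of 2.50 Å for C7-Br6 ended up 0.08 Å too short.

And what about the bond that forms? The product side has an N5-C7 separation of 1.48 Å at the product end of the path. The optimised saddle point carries an N5-C7 bond order of 0.38 at the saddle and an N5-C7 distance of 1.93 Å at the saddle point. The guess of 2.05 Å for N5-C7 came out 0.12 Å too long. The potential imitates ωB97M-V with def2-TZVPD.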